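Start with me at the reactant end of the path, where every bond is still as drawn: `CC(C)[N-:8]/[N+:6](C)=[N:3]/C.C[C:7]#[CH:4]>>CC(C)[N:8]1[N:6](C)[N:3](C)[CH:4]=[C:7]1C`.

As drawn, from left to right, this step is a 1,3-dipolar cycloaddition of an azimine to an alkyne.

What sits on the left-hand side? You have `C/[N:3]=[N+:6](\C)[N-:8]C(C)C`, a chain of three nitrogens, N3, N6 and N8. N8 carries the isopropyl group and the formal negative charge. N6 carries a methyl group and the formal positive charge. N3 carries a methyl group and is double-bonded to N6. And the partner? You have `[CH:4]#[C:7]C`, with a triple bond between C4 and C7; C4 carries a hydrogen and C7 a methyl group.

Now read the right-hand side, `C[C:7]1=[CH:4][N:3](C)[N:6](C)[N:8]1C(C)C`. What do you find there? A five-membered ring of N3, N6, N8, C7 and C4, with the methyl group still on C7 and the isopropyl group still on N8.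

So which bonds change? Two bonds form, N3-C4 and N8-C7. C4-C7 is triple on the left and double on the right. N3-N6 is double on the left and single on the right, and N6 and N8 are both neutral as drawn on the right. So the two end atoms of the chain, N3 and N8, each end up joined to one carbon of the triple bond.

Two conventions, and then we walk the path. Here the level is B3LYP-D3(BJ)/def2-SVP in the gas phase, energies are told in electronic energy and a barrier is measured from the complex of the two partners, save where something else is named. Alongside that, the bond orders are of Wiberg's kind, in the IAO basis.

Where does the transition state lie? The transition state comes at 43% of the stretch of the path in which the bonds change. Along the path the bonds change in one stage.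

How long are N3-C4 and N8-C7 there? 43% into the stretch of the path in which the bonds change, the electronic energy at B3LYP-D3(BJ)/def2-SVP in the gas phase stands at 18.4 kcal/mol above the complex of the two partners; N3-C4 is 2.09 Å long (bond order 0.36), N8-C7 is 2.25 Å long (0.29).

How high is the climb? The saddle point has a barrier that comes to 18.4 kcal/mol above the complex of the two partners, in electronic energy at B3LYP-D3(BJ)/def2-SVP in the gas phase. Beside it stands a barrier that comes to 21.3 kcal/mol above the complex of the two partners, in electronic energy at ωB97M-V/def2-TZVP//B3LYP-D3(BJ)/def2-SVP in the gas phase.

How far have the two forming bonds come at the transition state? At the transition state the two forming bonds stand, on average, at 31% of their change in bond order; under 40% counts as early and over 60% as late, so it is early; the per cent of the stretch measures something else, the place on the way.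

Now stay with N3-C4 and N8-C7 and walk on along the path. 74% into the stretch of the path in which the bonds change, the electronic energy at B3LYP-D3(BJ)/def2-SVP in the gas phase stands at 1.5 kcal/mol above the complex of the two partners; N3-C4 is 1.70 Å long (bond order 0.83), N8-C7 is 1.93 Å long (0.69).

And the path goes on beyond the point at 74% of that stretch: the energy there is still 58.9 kcal/mol above the minimum at the product end of the path. The calculation gives a reaction energy of -57.4 kcal/mol between the minima at the two ends of the path, in electronic energy at B3LYP-D3(BJ)/def2-SVP in the gas phase.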